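On the azine `C[c:4]1[n:8][n:3][cH:10][n:6][n:11]1`, C4 carries a methyl group and C10 carries a hydrogen. The ring neighbours of both carbons are nitrogens: N8 and N11 flank C4, while N3 and N6 flank C10. On the alkene `[CH2:7]=[C:9](C)C`, C9 carries two methyl groups and C7 is a methylene end. The azine itself is a six-membered ring of two carbons and four nitrogens.

Drawn in full, the step is `C[c:4]1[n:8][n:3][cH:10][n:6][n:11]1.C[C:9](C)=[CH2:7]>>C[C@:4]12[N:8]=[N:3][C@H:10]([N:6]=[N:11]1)[C:9](C)(C)[CH2:7]2`.

The step drawn here, read from left to right, is a Diels-Alder reaction of an azine with an alkene.

Reading the drawing as a bench chemist reads any scheme, two bonds form. C4-C7 forms between the methyl-bearing ring carbon and the methylene end. C10-C9 forms between the hydrogen-bearing ring carbon and the alkene carbon with two methyl groups. C7-C9 drops to a single bond, N8-N3 rises to a double bond, and N11-N6 rises to a double bond.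

How high is the climb to the saddle point on the way there? And which figure is meant when someone quotes the barrier of this step?

A word on the count comes first: unless something else is named, an energy here is an electronic energy at ωB97M-V/def2-TZVP on geometries from B3LYP-D3(BJ)/def2-SVP in the gas phase, and a barrier is counted from the separated molecules. The calculation gives this step a barrier of 14.0 kcal/mol in electronic energy above the separated molecules at ωB97M-V/def2-TZVP//B3LYP-D3(BJ)/def2-SVP in the gas phase.

A first correction to that figure comes next. The same saddle point then carries a barrier of 16.0 kcal/mol in electronic energy with zero-point energy above the separated molecules at ωB97M-V/def2-TZVP//B3LYP-D3(BJ)/def2-SVP in the gas phase.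

Enthalpy is the next kind on the list. Here the step shows a barrier of 14.9 kcal/mol in enthalpy above the separated molecules at ωB97M-V/def2-TZVP//B3LYP-D3(BJ)/def2-SVP in the gas phase.

What happens to the figure with free energy? The same saddle point now carries a barrier of 30.2 kcal/mol in free energy (harmonic, 1 atm) above the separated molecules at ωB97M-V/def2-TZVP//B3LYP-D3(BJ)/def2-SVP in the gas phase. Going from electronic energy to free energy (harmonic, 1 atm) at B3LYP-D3(BJ)/def2-SVP in the gas phase raises the barrier, counted from the separated molecules, by 16.2 kcal/mol.

The low modes are the next thing to look at. Treated that way, the step has a barrier of 29.8 kcal/mol in free energy (low modes after Grimme, 1 atm) above the separated molecules at ωB97M-V/def2-TZVP//B3LYP-D3(BJ)/def2-SVP in the gas phase.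

The standard state of a free energy is the fixed pressure, or for dissolved molecules the fixed concentration, at which each species is counted. Taken at a fixed concentration, the harmonic count comes to a barrier of 28.3 kcal/mol in free energy (harmonic, 1 M) above the separated molecules at ωB97M-V/def2-TZVP//B3LYP-D3(BJ)/def2-SVP in the gas phase. The count with the low modes treated comes to a barrier of 27.9 kcal/mol in free energy (low modes after Grimme, 1 M) above the separated molecules at ωB97M-V/def2-TZVP//B3LYP-D3(BJ)/def2-SVP in the gas phase.

Where does the path end, with `CC1(C)C[C@]2(C)N=N[C@H]1N=N2` made? The calculation closes the step with a reaction energy of -19.8 kcal/mol in electronic energy between the minima at the two ends of the path at ωB97M-V/def2-TZVP//B3LYP-D3(BJ)/def2-SVP in the gas phase. A second figure for the same two ends is a reaction energy of -14.4 kcal/mol in electronic energy between the minima at the two ends of the path at B3LYP-D3(BJ)/def2-SVP in the gas phase.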